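On first sight of `N#CC[N:6]=[N+:3]=[N-:1].COC(=O)C[C:9]#[CH:5]>>COC(=O)C[c:9]1[n:1][n:3][n:6](CC#N)[cH:5]1` the forecaster reasoned that the cyano and ester groups would act across methylene spacers and would not conjugate with the reacting termini. The step drawn here, read from left to right, is a 1,3-dipolar cycloaddition of an azide to an alkyne. Partner A is `N#CC[N:6]=[N+:3]=[N-:1]`, which bears N1, N3 and N6, and partner B is `[CH:5]#[C:9]CC(=O)OC`, which bears C5 and C9. Two bonds form, N6-C5 and N1-C9. The ring of the product has five members, three of them nitrogen atoms. N6 carries the cyanomethyl group, C9 carries the methylene end with the ester group, and C5 carries a hydrogen.

The forecaster argued that the two groups would withdraw only inductively from both partners. It reasoned that this effect would hardly narrow the frontier gap. The barrier should therefore stay close to that of a plain alkyl azide with a plain terminal alkyne. For the geometry, the forecaster mistook N1 for the more nucleophilic end of the dipole, which in an azide is the substituted nitrogen, here N6, and so reasoned that N1-C9 would be the shorter forming bond. It expected N6-C5 to stay the longer of the two because of the cyanomethyl group on N6 and because it took C5, probably mistakenly, to be less electron-rich, whereas the terminal carbon of such an alkyne is usually the more electron-rich one. The forecaster pictured both forming bonds still stretched and the alkyne already bending. It concluded that a strongly exothermic step with such a geometry would have a central transition state.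

Now to the calculation. Unless something else is named, barriers are counted from the separated molecules and given in electronic energy, in the gas phase, at ωB97M-V/def2-TZVP//B3LYP-D3(BJ)/def2-SVP. How far apart do the frontier levels of the two partners stand? In the calculation, the gap from the HOMO of partner B to the LUMO of partner A at B3LYP-D3(BJ)/def2-SVP, 5.7 eV, is smaller than the gap from the HOMO of partner A to the LUMO of partner B at B3LYP-D3(BJ)/def2-SVP, 7.9 eV. What does each partner pay to reach the saddle point, and what does their contact return? The 18.0 kcal/mol of electronic energy to distort partner A, the 7.7 kcal/mol of electronic energy to distort partner B and the electronic interaction energy of -12.3 kcal/mol between them add up to the barrier of 13.4 kcal/mol in electronic energy above the separated molecules at B3LYP-D3(BJ)/def2-SVP in the gas phase. Of the two partners, the electronic distortion energy of partner B at B3LYP-D3(BJ)/def2-SVP in the gas phase, 7.7 kcal/mol, is smaller than that of partner A, 18.0 kcal/mol. For the barrier of the step, the calculation arrives at a barrier that comes to 19.1 kcal/mol above the separated molecules, in electronic energy at ωB97M-V/def2-TZVP//B3LYP-D3(BJ)/def2-SVP in the gas phase. The blind forecast of 25.0 kcal/mol for the barrier in electronic energy above the separated molecules at ωB97M-V/def2-TZVP//B3LYP-D3(BJ)/def2-SVP in the gas phase proved 5.9 kcal/mol too high. The step as a whole has a -76.7 kcal/mol reaction energy between the separate, relaxed molecules of the two sides, in electronic energy at ωB97M-V/def2-TZVP//B3LYP-D3(BJ)/def2-SVP in the gas phase.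

Next comes the geometry of the saddle point, one forming bond at a time. The optimised structure has N6-C5 at 2.21 Å at the transition state. The forecast of 2.30 Å for N6-C5 proved 0.09 Å too long, which counts as a hit. The second forming bond appears in the same structure with N1-C9 at 2.20 Å. The forecast of 2.18 Å for N1-C9 proved 0.02 Å too short, which counts as a hit. The finished ring has N6-C5 at 1.36 Å at the product end of the path and N1-C9 at 1.37 Å.

How far have the bonds come at the saddle point? By bond order is meant the Wiberg bond order in the IAO basis, by charge the IAO charge, at B3LYP-D3(BJ)/def2-SVP. Across the two partners, partner B has given up 0.04 e of charge at the transition state, and partner A has taken up 0.04 e of charge at the transition state. The computed structure has an N6-C5 bond order of 0.27 at the transition state and an N1-C9 bond order of 0.28. Inside the partners it has an N3-N1 bond order of 2.14 and a C5-C9 bond order of 2.55. Along the path the bonds change in one stage. The forming pair shows a synchronicity of 1.00 at the transition state. N6-C5 and N1-C9 are about equally far along at the transition state. On average the two forming bonds stand at 21% of their change in bond order at the transition state. On the position of the saddle point along the path, the blind forecast that the transition state would be central does not hold: the saddle point is early.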